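Which bonds between labelled atoms have to be made, and which have to be broken, in `COC(=O)O[c:6]1nc[cH:4][n:9][n:8]1.COCC[C:1]#[CH:7]>>COCC[c:1]1[cH:4]cn[c:6](OC(=O)OC)[cH:7]1.[N:9]#[N:8]`?

The step drawn here, read from left to right, is a Diels-Alder reaction of a triazine or pyridazine with an alkyne in which dinitrogen leaves in the same kinetic step.

From the saddle point the path followed at this level leads down to the aromatic ring and dinitrogen and passes the bicyclic adduct's geometry without stopping at a minimum.

What are the two molecules on the left? The first, `COC(=O)O[c:6]1nc[cH:4][n:9][n:8]1`, is a triazine: a six-membered ring of three nitrogen atoms and three carbon atoms. N8 and N9 are neighbours in that ring. C6 is bonded to N8 and to the third nitrogen, and it carries an oxygen that links the ring to a methoxycarbonyl group, making a methyl carbonate. C4 is bonded to N9 and carries a hydrogen. The second, `[CH:7]#[C:1]CCOC`, is a terminal alkyne: C7 carries a hydrogen and is triply bonded to C1, and C1 carries a two-carbon chain that ends in a methoxy group.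

What is new on the right? C6-C7 forms, joining the carbon that bears the carbonate to the hydrogen-bearing end of the alkyne. C4-C1 forms, joining the hydrogen-bearing ring carbon to the chain-bearing end of the alkyne.

What is gone? C6-N8 breaks and N9-C4 breaks. N8 and N9, now bonded only to each other, make up the dinitrogen molecule `N#N`, with a triple bond between them. C1-C7 drops from a triple bond to an aromatic ring bond.

What ring stands on the product side? The molecule `COCC[c:1]1[cH:4]cn[c:6](OC(=O)OC)[cH:7]1` is a pyridine, with six ring atoms, one of them nitrogen. That nitrogen is the third nitrogen of the triazine, bonded to C6. C6 and C1, which bear the carbonate and the chain, have C7 between them, and C4 is bonded to C1.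

The comparison is of electronic energies in the gas phase; reaction energies are differences between the separate, relaxed molecules of the two sides; the geometries come from B3LYP-D3(BJ)/def2-SVP and stay the same at both levels.

For this step the calculation gives a reaction energy of -100.7 kcal/mol at M06-2X/def2-TZVP and of -102.0 kcal/mol at ωB97M-V/def2-TZVP: a shift of -1.3 kcal/mol.

Within the class, over 156 counted steps, the median shift is -1.3 kcal/mol, with eight of ten between -2.0 kcal/mol and -0.8 kcal/mol; among those counted, this step lies inside that span.

Given a further step of the class, the class's rule gives that step's reaction energy at ωB97M-V/def2-TZVP as the one at M06-2X/def2-TZVP less 1.3 kcal/mol, allowing 0.7 kcal/mol (how far that span reaches from its median); it is the shift's spread that the margin measures: how near either level comes to the true value is another matter.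

On this step -100.7 kcal/mol less 1.3 kcal/mol gives -102.0 kcal/mol, which is the value computed at ωB97M-V/def2-TZVP to the tenth.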